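Look at the reactant `C[C:7](=O)[N:3]([NH2:5])[CH:6](C)[NH2:1]` with me and read the groups off the drawing. N3 sits in the middle and carries three things: the acetyl carbon C7, the terminal hydrazine nitrogen N5, and the carbon C6. C6 in turn holds a methyl group and the amino nitrogen N1. H5 is one of the hydrogens on N5. The products are `[H]/[N:5]=[N+:3](\[C:7](C)=O)[CH-:6]C` and ammonia, `[NH3:1]`.

Which bonds must change? C6-N1 breaks, N5-H5 breaks, and N1-H5 forms. The drawn product also has a double bond between N3 and N5, a positive formal charge on N3 and a negative one on C6. Count the reacting atoms H5, N5, N3, C6 and N1 and you have a ring of five atoms at the transition state.

What would one say from the structures alone? A forecaster who saw no number tried. The forecaster reasoned that the lone pair on N3 is partly shared with the acetyl group, yet it thought this pair the only electron source at hand to push on the leaving nitrogen. It therefore expected the bond from C6 to N1 to stretch first. The forecaster argued that the hydrazine hydrogen is not acidic enough to leave until N1 has pulled away and become a strong acceptor. From this it expected two stages around a single saddle point, cleavage and then proton transfer. The forecaster judged the charge-separated product to be very high in energy in the gas phase, so it expected a late transition state. The barrier should, in the forecaster's view, combine the cost of a tight five-membered hydrogen shift with that of an unstabilized dipole.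

Now walk the path. Two conventions before any number: unless something else is named, an energy here is an electronic energy at B3LYP-D3(BJ)/def2-SVP in the gas phase, and a barrier is counted from the minimum at the reactant end of the path; and the charges are IAO charges and the bond orders are of Wiberg's kind, in the IAO basis.

Where do the three changing bonds stand at the start of the stretch? The calculation gives this answer: at 1% of the stretch of the path in which the bonds change the electronic energy at B3LYP-D3(BJ)/def2-SVP in the gas phase is 9.7 kcal/mol above the minimum at the reactant end of the path, with N1-H5 at 1.93 Å (bond order 0.06), C6-N1 at 1.52 Å (0.98), N5-H5 at 1.03 Å (0.86).

How high is the top? The calculation gives a barrier of 60.3 kcal/mol in electronic energy above the minimum at the reactant end of the path at B3LYP-D3(BJ)/def2-SVP in the gas phase. Beside it stands a barrier of 64.3 kcal/mol in electronic energy above the minimum at the reactant end of the path at ωB97M-V/def2-TZVP//B3LYP-D3(BJ)/def2-SVP in the gas phase. On the height: the blind forecast of 50.0 kcal/mol for the barrier in electronic energy above the minimum at the reactant end of the path at B3LYP-D3(BJ)/def2-SVP in the gas phase came out 10.3 kcal/mol too low.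

Where on the path is that top? According to the calculation, the transition state lies at 50% of the stretch of the path in which the bonds change. On its position: the blind forecast that the transition state would be late holds: judged by how far the bond changes have come, the transition state is late.

Next, look beyond the saddle point at the same three bonds, with ammonia taking leave of C6. There the calculation finds that at 74% of the stretch of the path in which the bonds change the electronic energy at B3LYP-D3(BJ)/def2-SVP in the gas phase is 56.0 kcal/mol above the minimum at the reactant end of the path, with N1-H5 at 1.05 Å (bond order 0.81), C6-N1 at 2.29 Å (0.15), N5-H5 at 1.83 Å (0.11).

Do the bonds change one by one? For the new bond to hydrogen, N1-H5 reaches half of its change at 40% of the stretch of the path in which the bonds change, and for the carbon-nitrogen bond, C6-N1 reaches half of its change at 46% of that stretch. On the sequence: the blind forecast that C6-N1 would change before N1-H5 along the path has the numbers leaning against it: they put N1-H5 ahead, though not by enough on every measure for a firm call. On the shape of the path: the forecast that the path would run in two stages does not hold: along the path the bonds change in one stage.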